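`O=[C:3]=[CH:4]F.C1[CH:7]=[CH:8]1`

On C4 of the ketene `O=[C:3]=[CH:4]F` sit a fluorine and a hydrogen, and its neighbour C3 carries no hydrogen at all: C3 has two double bonds, one to C4 and one to the oxygen. In the partner `C1[CH:7]=[CH:8]1`, C7 and C8 each bear one hydrogen and share a double bond, and a single methylene carbon is bonded to both of them. That partner is a cyclopropene, a ring of three carbons as drawn.

What does the reaction join to what? The reaction as drawn is `O=[C:3]=[CH:4]F.C1[CH:7]=[CH:8]1>>O=[C:3]1[C@H:4](F)[C@H:8]2C[C@@H:7]12`. Reading the labels across the arrow, C4 ends up bonded to C8, and C3 ends up bonded to C7. Each new bond links a carbon of the ketene to a carbon of the ring partner.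

Which bonds change? Two bonds form, C4-C8 and C3-C7. No bond breaks in this step. C4-C3 drops to a single bond, and C7-C8 drops to a single bond. C3 keeps its double bond to oxygen, so the product is a ketone.

What does the product look like? The product `O=[C:3]1[C@H:4](F)[C@H:8]2C[C@@H:7]12` holds a four-membered ring with the carbonyl group in it, and that ring shares one edge with a three-membered ring. Going round the ketone ring, the atoms run C3, C4, C8, C7 and back to C3. The methylene carbon bridges C7 and C8, and the bond between those two carbons is the shared edge. C4 still bears the fluorine and one hydrogen, and it is drawn with a defined configuration, as are C7 and C8.

How high is the barrier of this step? No structure was relaxed in a solvent: each number there rests on single points at the gas-phase geometries and is set against the gas phase; energies are electronic, at B3LYP-D3(BJ)/def2-SVP, the barrier counted from the complex of the two partners; 0.5 kcal/mol or less counts as about the same. The step in question is the one that makes C4-C8 and C3-C7. The calculation gives this step a barrier of 8.6 kcal/mol in the gas phase. For acetonitrile, the conductor-like model lowers the barrier by 2.7 kcal/mol; SMD lowers it by 2.9 kcal/mol. For toluene, the conductor-like model lowers the barrier by 1.4 kcal/mol; SMD lowers it by 1.5 kcal/mol. Acetonitrile leaves the barrier 1.3 kcal/mol below where toluene leaves it, both in the conductor-like model.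

Charges are IAO charges. The labelled atoms are C3 and C4 of the ketene and C7 and C8 of the cyclopropene, where C4-C8 forms, C3-C7 forms, C4-C3 drops to a single bond and C7-C8 drops to a single bond. Signs aside, the labelled atoms bear 0.16 e less charge at the transition state than at the reactant end of the path. Take 100 steps computed alike whose labelled atoms bear over 0.10 e less charge, signs aside, at the transition state: acetonitrile in the conductor-like model lowers the barrier in 31 of them, leaves it about the same in 36 and raises it in 33; this step is among the 31 with the lower barrier; in SMD acetonitrile lowers this step's barrier.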